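Begin with the groups on and next to the reacting atoms in this reaction: `C1CC1[C:4]#[N+:2][O-:7].CO/[CH:9]=[CH:5]/C=O>>CO[C@H:9]1[C:4](C2CC2)=[N:2][O:7][C@@H:5]1C=O`. As drawn, from left to right, this step is a 1,3-dipolar cycloaddition of a nitrile oxide to an alkene. What do you see on the left? In the first molecule, a cyclopropyl group sits on C4. C4 is triple-bonded to N2, which carries a formal plus charge, and N2 is bonded to O7, which carries a formal minus charge. And the second molecule? Its double bond joins C9 and C5. C9 bears a methoxy group, C5 bears an aldehyde group, and each of the two carbons has one hydrogen. The methoxy and aldehyde groups are drawn trans across that double bond. Which bonds change? Two bonds form: C4-C9 and O7-C5. C9-C5 drops to a single bond. C4-N2 is drawn triple on the left and double on the right. In the product, N2 and O7 carry no formal charge, and C4, N2, O7, C5 and C9 make up a five-membered ring. C9 and C5 are stereocentres in that ring.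

The barriers told here are electronic energies, all at B3LYP-D3(BJ)/def2-SVP; every structure stays as optimised in the gas phase; a solvent model changes the energy alone; every barrier is taken from the separated molecules. For this step a barrier of 10.5 kcal/mol in the gas phase stands beside one of 14.9 kcal/mol in a conductor-like polarizable continuum model of acetonitrile; the shift with the change of medium is +4.4 kcal/mol. In the class as counted, 1,540 steps, the shift of the barrier has +1.6 kcal/mol as its median and +0.8 kcal/mol to +3.0 kcal/mol as the span of eight in ten; this step belongs to those counted and lies above that span. Turning to a further step of this class, the barrier in the gas phase plus 1.6 kcal/mol serves as the estimate of the one in the conductor-like model of acetonitrile, plus or minus 1.4 kcal/mol (so far does the span reach from its median); the margin tells how well the one medium's barrier can stand in for the other's, nothing on the continuum model's accuracy; more than half of the median shift is margin here (1.4 kcal/mol of 1.6 kcal/mol): the direction carries to a further step, the size much less so. For the step at hand, 10.5 kcal/mol plus 1.6 kcal/mol gives 12.1 kcal/mol, while the conductor-like model of acetonitrile gives 14.9 kcal/mol, a distance of 2.8 kcal/mol, outside the margin; the barrier in the gas phase, left as it is, lies 4.4 kcal/mol from the value computed in the conductor-like model of acetonitrile.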